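`O=[S@@:3](c1ccccc1)[O:9][CH2:1][C:6](c1ccco1)=[CH2:8]`

Five atoms make the ring: S3, O9, C1, C6 and C8, closed into one loop at the transition state of each of the four members of this series. The 2-furyl member draws it this way: `O=[S@@:3](c1ccccc1)[O:9][CH2:1][C:6](c1ccco1)=[CH2:8]>>O=[S:3](c1ccccc1)([CH2:8][C:6](c1ccco1)=[CH2:1])=[O:9]`. Read the labels along the reactant: S3 is bonded to O9, O9 to C1, C1 to C6, and C6 by a double bond to C8. In the product S3 is bonded to C8, and O9 stands on S3 alone. C8-S3 forms and C1-O9 breaks. The atoms between them adjust as drawn: C6-C1 rises to a double bond, C8-C6 drops to a single bond, and O9-S3 rises to a double bond. The three carbons stay joined throughout. What travels is the sulfur unit with its phenyl ring and its two oxygens, which lets go of C1 at O9 and takes hold of C8 at S3.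

Where do the four members differ? The place is C6, and the change is the group that C6 carries. The reactants are `[CH2:8]=[C:6]([CH2:1][O:9][S@@:3](=O)c1ccccc1)c1ccco1` for the 2-furyl member, `[CH2:8]=[C:6]([CH2:1][O:9][S@@:3](=O)c1ccccc1)OC(C)=O` for the acetoxy member, `[CH2:8]=[C:6]([CH2:1][O:9][S@:3](=O)c1ccccc1)OCC` for the ethoxy member and `[CH2:8]=[C:6]([CH2:1][O:9][S@:3](=O)c1ccccc1)c1ccoc1` for the 3-furyl member. C6 is the middle carbon of the stretch C1, C6, C8, and it keeps its three neighbours from start to end. The group on it stands outside the ring of reacting atoms, bonded directly to one of them.

How do the groups sort themselves as drawn? Two kinds of atom meet C6. In the 2-furyl and 3-furyl members it is a carbon of the furyl ring; in the acetoxy and ethoxy members it is an oxygen. Within the furyl members the difference lies in the point of attachment. In the 2-furyl member the carbon on C6 is bonded directly to the ring oxygen, and in the 3-furyl member one ring carbon stands between the two. Within the oxygen members the difference lies one bond out from C6: the oxygen on C6 is bonded to a carbonyl carbon in the acetoxy member and to a saturated carbon in the ethoxy member. All four share the ring of five atoms, S3 as the atom that takes up C8, and O9 as the atom that gives up C1.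

How high is the barrier for each of these groups? The setting, unless another is named: electronic energy, ωB97M-V/def2-TZVP//B3LYP-D3(BJ)/def2-SVP, the gas phase, with a barrier measured from the reactant at its lowest located minimum. In rising order of the barrier in electronic energy above the reactant at its lowest located minimum at ωB97M-V/def2-TZVP//B3LYP-D3(BJ)/def2-SVP in the gas phase: the 2-furyl member, 39.5 kcal/mol, and the 3-furyl member, 39.8 kcal/mol, about the same; the acetoxy member, 41.7 kcal/mol; the ethoxy member, 43.5 kcal/mol. Across the four members the calculation has a range of 4.0 kcal/mol between the lowest and the highest value of the barrier in electronic energy above the reactant at its lowest located minimum at ωB97M-V/def2-TZVP//B3LYP-D3(BJ)/def2-SVP in the gas phase in the series.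

What lies at the end of the path? Each product keeps the group on C6, now beside a double bond to C1, and holds S3 on C8 with two oxygens, as in `C=C(CS(=O)(=O)c1ccccc1)OC(C)=O`. For the first of the four the calculation gives a reaction energy for the 2-furyl member of -11.4 kcal/mol in electronic energy between the reactant and the product, each at its lowest located minimum at ωB97M-V/def2-TZVP//B3LYP-D3(BJ)/def2-SVP in the gas phase. Next comes a reaction energy for the acetoxy member of -12.2 kcal/mol in electronic energy between the reactant and the product, each at its lowest located minimum at ωB97M-V/def2-TZVP//B3LYP-D3(BJ)/def2-SVP in the gas phase. Then stands a reaction energy for the ethoxy member of -11.1 kcal/mol in electronic energy between the reactant and the product, each at its lowest located minimum at ωB97M-V/def2-TZVP//B3LYP-D3(BJ)/def2-SVP in the gas phase. The series closes its account of products with a reaction energy for the 3-furyl member of -10.6 kcal/mol in electronic energy between the reactant and the product, each at its lowest located minimum at ωB97M-V/def2-TZVP//B3LYP-D3(BJ)/def2-SVP in the gas phase.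

Where along the path does the saddle point stand? Here one sentence covers every group on C6: the transition state is central in all four members.

How far have the two bonds changed by then? By bond order is meant the Wiberg bond order in the IAO basis, at B3LYP-D3(BJ)/def2-SVP. The two forming and breaking bonds have made 46% of their change in bond order on average at the transition state of the 2-furyl member, and the two forming and breaking bonds have made 45% of their change in bond order on average at the transition state of the acetoxy member. For the two remaining members, the two forming and breaking bonds have made 45% of their change in bond order on average at the transition state of the ethoxy member, and the two forming and breaking bonds have made 46% of their change in bond order on average at the transition state of the 3-furyl member.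

Which of the two has come further, C8-S3 or C1-O9? At the transition state of the 2-furyl member, C8-S3 is less advanced than C1-O9, and at the transition state of the acetoxy member, C1-O9 is further along than C8-S3. Turning to the remaining two, C1-O9 is further along than C8-S3 at the transition state of the ethoxy member, and at the transition state of the 3-furyl member, C1-O9 is further along than C8-S3.

How evenly do the two bonds share the change? The evenness has a number of its own, and the calculation arrives at a synchronicity of 0.71 at the transition state of the 2-furyl member and a synchronicity of 0.61 at the transition state of the acetoxy member. The remaining two structures carry a synchronicity of 0.56 at the transition state of the ethoxy member and a synchronicity of 0.66 at the transition state of the 3-furyl member.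

What do the forming and the breaking bond measure at the saddle point? The optimised structures have 2.49 Å for C8-S3 and 2.02 Å for C1-O9 at the transition state of the 2-furyl member and 2.56 Å for C8-S3 and 2.08 Å for C1-O9 at the transition state of the acetoxy member. Beside these stand 2.58 Å for C8-S3 and 2.12 Å for C1-O9 at the transition state of the ethoxy member and 2.54 Å for C8-S3 and 2.05 Å for C1-O9 at the transition state of the 3-furyl member.

Does the barrier go along with the C8-S3 distance at the transition state?

Among the four members, in every pair that differs in both, the lower barrier in electronic energy above the reactant at its lowest located minimum at ωB97M-V/def2-TZVP//B3LYP-D3(BJ)/def2-SVP in the gas phase goes with the shorter C8-S3 distance at the transition state; in two further pairs the barrier differs though that distance does not.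

And the C1-O9 distance at the transition state?

Among the four members, in every pair that differs in both, the lower barrier in electronic energy above the reactant at its lowest located minimum at ωB97M-V/def2-TZVP//B3LYP-D3(BJ)/def2-SVP in the gas phase goes with the shorter C1-O9 distance at the transition state; in one further pair the barrier differs though that distance does not.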